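I start with the bonds to make and break, and they can be read straight off this drawing: `COC(=O)C[N+:1](=[CH2:6])[O-:8].O=C1OC[CH:5]=[CH:2]1>>COC(=O)C[N:1]1[CH2:6][C@H:5]2COC(=O)[C@H:2]2[O:8]1`. The step drawn here, read from left to right, is a 1,3-dipolar cycloaddition of a nitrone to an alkene. C6-C5 is one new bond on the product side, and O8-C2 is the other. C6-N1 drops to a single bond, and C5-C2 drops to a single bond. No pair of atoms comes apart completely. On the left stand two molecules. In the nitrone, C6 is a methylene end with two hydrogens, double-bonded to N1. N1 also holds O8 and a side arm, a methylene carbon bearing a methyl ester. N1 has the formal plus charge and O8 the formal minus charge. The alkene is a five-membered unsaturated lactone, with its double bond between C5 and C2. Each of these two carbons bears one hydrogen. C2 is joined to the lactone carbonyl carbon, and C5 to the ring methylene that leads to the ring oxygen. On the right stands one neutral molecule with two five-membered rings sharing C5-C2: the lactone ring and a new ring of N1, C6, C5, C2 and O8. C5 and C2 are drawn as stereocentres.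

One set of geometries, optimised at B3LYP-D3(BJ)/def2-SVP, serves both levels; the comparison is of electronic energies in the gas phase; a reaction energy is the difference between the separate, relaxed molecules of the two sides. The reaction energy of this step is -28.1 kcal/mol at B3LYP-D3(BJ)/def2-SVP, -20.3 kcal/mol at B3LYP-D3(BJ)/def2-TZVP: a shift of +7.8 kcal/mol. In this class, with 482 steps counted, the median shift is +7.3 kcal/mol, with eight of ten between +6.2 kcal/mol and +8.4 kcal/mol; this step, one of those counted, lies inside that span. On a further step of the class, its reaction energy at B3LYP-D3(BJ)/def2-SVP plus 7.3 kcal/mol stands for the one at B3LYP-D3(BJ)/def2-TZVP, allowing 1.1 kcal/mol, that span's farthest reach from its median; the margin tells how well the one level can stand in for the other in this class, not how accurate either is. Worked on this step, -28.1 kcal/mol plus 7.3 kcal/mol makes -20.8 kcal/mol, against -20.3 kcal/mol at B3LYP-D3(BJ)/def2-TZVP; the two values lie 0.5 kcal/mol apart, inside the margin.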